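`CC[C@@H:7](C(F)(F)F)[C:4](=O)[CH:6]=[N+:2]=[N-:5]>>CC[C@@H:7](C(F)(F)F)[CH:6]=[C:4]=O.[N:2]#[N:5]`

`CC[C@@H:7](CC(=O)OC)[C:4](=O)[CH:6]=[N+:2]=[N-:5]>>CC[C@@H:7](CC(=O)OC)[CH:6]=[C:4]=O.[N:2]#[N:5]`

Read from left to right, both reactions drawn here are of one class: each is a Wolff rearrangement.

Both reactions share one set of reacting atoms. Each reactant is a diazo ketone: the carbonyl carbon C4 is bonded on one side to the diazo carbon C6, which bears one hydrogen and the diazo group made up of N2 and N5, and on the other side to C7, a stereocentre that carries an ethyl group and one hydrogen. The same bonds are drawn as changing in both members. C6-N2 breaks. C7-C4 breaks and C7-C6 forms, a migration of C7 with its substituents from C4 to C6. C4-C6 rises to a double bond, N2-N5 rises to a triple bond, and C4 keeps its oxygen. The one group that differs stands directly on C7, the atom at which a bond forms and a bond breaks. In the trifluoromethyl member it is a carbon bearing three fluorine atoms; in the (methoxycarbonyl)methyl member it is a methylene carbon joined to the carbonyl carbon of a methyl ester. Each member yields a ketene, in which C6 bears C7 and one hydrogen, and dinitrogen, made up of N2 and N5.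

Each structure is the one optimised at B3LYP-D3(BJ)/def2-SVP, whatever the level of its energy; every barrier below is an electronic energy in the gas phase; no lower barrier is named where the two lie within 1.0 kcal/mol; for either member a barrier is the height above the reactant at its lowest located minimum.

For the trifluoromethyl member the barrier at M06-2X/def2-TZVP is 38.1 kcal/mol, for the (methoxycarbonyl)methyl member it is 35.6 kcal/mol: the (methoxycarbonyl)methyl member has the lower one, by 2.5 kcal/mol.

The trifluoromethyl member comes to a barrier of 34.0 kcal/mol at ωB97M-V/def2-TZVP, the (methoxycarbonyl)methyl member to one of 31.4 kcal/mol; between the two lies a gap of 2.6 kcal/mol, the (methoxycarbonyl)methyl member being the lower.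

Going from M06-2X/def2-TZVP to ωB97M-V/def2-TZVP, the barrier of the trifluoromethyl member moves by -4.1 kcal/mol, that of the (methoxycarbonyl)methyl member by -4.2 kcal/mol; the gap between the two, counted as the (methoxycarbonyl)methyl member's barrier less the trifluoromethyl member's, changes from -2.5 kcal/mol to -2.6 kcal/mol, by 0.1 kcal/mol.

Among 135 counted pairs that 108 reactions of the class form, the same change of level moves a barrier by 4.1 kcal/mol in the median and a pair's gap by 0.3 kcal/mol, sizes without sign; eight of ten gaps move by 0.5 kcal/mol or less; where the gap is called at M06-2X/def2-TZVP, in 82 pairs, the order holds at ωB97M-V/def2-TZVP in 81, turns in none and is too close to call in 1; this pair is one of those counted.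

As for a further pair of this class, what the gap is at M06-2X/def2-TZVP serves as the estimate at ωB97M-V/def2-TZVP, and 0.5 kcal/mol is what eight of ten keep within; the barriers themselves move at least twice as far: 4.1 kcal/mol in the median against 0.3 kcal/mol; how true either level is lies outside these numbers.

With 0.1 kcal/mol, the move of this pair's gap lies within the 0.5 kcal/mol that eight of ten keep; and the order stands: the lower barrier is the (methoxycarbonyl)methyl member's at M06-2X/def2-TZVP and at ωB97M-V/def2-TZVP.

How often such an estimate holds was counted on some computed cases of the class; for further cases it may hold less often.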